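`CC[N:2]=[N+:3]=[N-:5].C[C:8](C)=[CH2:6]`

Which bonds between N2, N3, N5, C6 and C8 have to be made and broken in `CC[N:2]=[N+:3]=[N-:5].C[C:8](C)=[CH2:6]>>CC[N:2]1[N:3]=[N:5][CH2:6][C:8]1(C)C`, and what is the barrier of the step?

As drawn, from left to right, this step is a 1,3-dipolar cycloaddition of an azide to an alkene.

Two bonds have to be made: N2-C8 forms and N5-C6 forms. C8-C6 drops to a single bond and N2-N3 drops to a single bond. N3-N5 is drawn as a double bond on both sides of the arrow.

The azide `CC[N:2]=[N+:3]=[N-:5]` is ethyl azide, an unbranched chain of three nitrogens. N2 carries the ethyl group and is drawn doubly bonded to N3. N3 bears the formal positive charge, and N5, the end of the chain, bears the formal negative charge and has no other substituent. The alkene `C[C:8](C)=[CH2:6]` is isobutene: C8 carries two methyl groups, and C6 is a methylene end with two hydrogens. The two ends of the nitrogen chain are the atoms that take up new partners, and N3, in the middle, takes none. As drawn, the ethyl-bearing N2 joins the dimethyl-substituted C8, and the terminal N5 joins the methylene carbon C6.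

The product `CC[N:2]1[N:3]=[N:5][CH2:6][C:8]1(C)C` holds a new five-membered ring of N2, N3, N5, C6 and C8, and the formal charges are gone. In it N2 bears the ethyl group, C8 bears its two methyl groups, C6 is a methylene group between C8 and N5, and N3 and N5 are joined by a double bond.

Counted from the separated molecules: electronic energies, gas phase, geometries from B3LYP-D3(BJ)/def2-SVP throughout.

At B3LYP-D3(BJ)/def2-SVP this step's barrier is 14.6 kcal/mol, at B3LYP-D3(BJ)/def2-TZVP 19.0 kcal/mol: a move by +4.4 kcal/mol.

Its class, 443 steps computed alike, has a median of +4.2 kcal/mol for that change, with eight of ten from +3.4 kcal/mol to +5.3 kcal/mol: this step lies inside that span.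

For a next step of this class computed alike: add the class's median to the barrier at B3LYP-D3(BJ)/def2-SVP and allow for 1.1 kcal/mol: so near the sum came to the barrier at B3LYP-D3(BJ)/def2-TZVP in eight of ten or more of these steps.

On this step itself 14.6 kcal/mol with the median added gives 18.8 kcal/mol, 0.2 kcal/mol from the 19.0 kcal/mol at B3LYP-D3(BJ)/def2-TZVP: within that allowance.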